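`C/[N:2]=[N+:1](\C)[N-:8]C(=O)C(F)(F)F.FC(F)(F)[C:4]#[CH:6]>>C[N:2]1[N:1](C)[N:8](C(=O)C(F)(F)F)[CH:6]=[C:4]1C(F)(F)F`

`COC(=O)[N-:8]/[N+:1](C)=[N:2]/C.FC(F)(F)[C:4]#[CH:6]>>COC(=O)[N:8]1[N:1](C)[N:2](C)[C:4](C(F)(F)F)=[CH:6]1`

The two reactions shown share their class: either one, taken from left to right as drawn, is a 1,3-dipolar cycloaddition of an azimine to an alkyne.

The single change between the two structures is the group on N8: a trifluoroacetyl group in the trifluoroacetyl member, a methoxycarbonyl group in the methoxycarbonyl member. On the left-hand side of each reaction stand two molecules. One is the open azimine chain N2-N1-N8, with a methyl group on N2 and another on N1, a double bond between N2 and N1, a positive formal charge on N1 and a negative formal charge on N8. The other is the alkyne, whose C4 bears a trifluoromethyl group and whose C6 bears hydrogen. On the right-hand side of each reaction stands one molecule, a five-membered ring of N1, N2, C4, C6 and N8 that carries no formal charges. In both reactions the right-hand side has two bonds that the left-hand side has not: N2-C4 and N8-C6. No bond breaks: N2-N1 drops to a single bond, and C4-C6 drops to a double bond. The changed group sits directly on N8, an atom whose bonds change, on both sides of each reaction: bound through its carbonyl carbon to the anionic end of the chain on the left, and to a ring nitrogen flanked by N1 and C6 on the right. The part that differs is a trifluoromethyl group or a methoxy group on that carbonyl carbon, two bonds from N8.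

Two reaction energies within 1.0 kcal/mol of each other are too close to call; otherwise the more negative one is named as the lower; the level B3LYP-D3(BJ)/def2-SVP and the gas phase are common to the four reaction energies; either member's reaction energy is a difference between the separate, relaxed molecules of the two sides: right-hand side less left-hand side; neither kind of energy has structures of its own: structures and harmonic frequencies are those of B3LYP-D3(BJ)/def2-SVP; the conditions behind a free energy are an ideal gas at 1 atm for each molecule, and 298.15 K; two molecules end as one in both reactions: translation and rotation are given up for vibration, a loss of entropy that the free energy counts and the electronic energy does not. The reaction energies in electronic energy are -68.7 kcal/mol (the trifluoroacetyl member) and -71.1 kcal/mol (the methoxycarbonyl member); the difference comes to 2.4 kcal/mol, and the lower value belongs to the methoxycarbonyl member. In free energy the reaction energy of the trifluoroacetyl member is -51.0 kcal/mol and that of the methoxycarbonyl member -53.9 kcal/mol; the difference comes to 2.9 kcal/mol, and the lower value belongs to the methoxycarbonyl member. The difference, the methoxycarbonyl member's reaction energy less the trifluoroacetyl member's, is itself a reaction energy: that of a formal exchange, the methoxycarbonyl member's reaction run forwards and the trifluoroacetyl member's run backwards. The trifluoroacetyl member's reaction energy shifts by +17.7 kcal/mol between electronic energy and free energy; the methoxycarbonyl member's shifts by +17.2 kcal/mol; the difference between the two changes by 0.5 kcal/mol, from -2.4 kcal/mol to -2.9 kcal/mol. The count for this class covers 570 pairs built from 377 reactions: by size, reaction energies shift by 17.1 kcal/mol in the median and differences change by 0.7 kcal/mol; eight in ten differences change by no more than 1.3 kcal/mol; for the 447 pairs that can be ranked in electronic energy, the ranking in free energy is the same in 418, reversed in 1 and too close to call in 28; that count includes this pair. Given a further pair from this class, estimate the difference in free energy by the one in electronic energy; eight times out of ten the two lie within 1.3 kcal/mol; of the 447 ranked pairs the ranking survives in 418; one reaction energy alone shifts by 17.1 kcal/mol in the median, at least double the 0.7 kcal/mol of a difference; the counts compare one setting with the other and give no verdict on the harmonic treatment. This pair: a change of 0.5 kcal/mol in the difference, within the 1.3 kcal/mol that covers eight pairs in ten; in electronic energy as in free energy, the lower reaction energy belongs to the methoxycarbonyl member.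

How often such an estimate holds was counted on some computed cases of the class; for further cases it may hold less often.

The electronic reaction energies are better taken from ωB97M-V/def2-TZVP, which on the same geometries gives -65.2 kcal/mol for the trifluoroacetyl member and -68.9 kcal/mol for the methoxycarbonyl member.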